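In the diene `[CH2:4]=[CH:5]/[CH:9]=[CH:3]/F` a fluorine atom sits on the terminal carbon C3, while the other terminus, C4, is an unsubstituted methylene end. In the cyclic enone `CO[C:6]1=[CH:8]CCC1=O` the double bond C6-C8 lies inside a five-membered ring. C6 bears the methoxy group and is joined to the carbonyl carbon, and C8 carries one hydrogen. The bonds C4-C6 and C3-C8 are new bonds, and C5-C9 rises to a double bond, while C4-C5, C3-C9 and C6-C8 drop to single bonds. The reacting atoms form a ring of six at the exo transition state. The product `CO[C@]12CC=C[C@H](F)[C@H]1CCC2=O` has a six-membered ring fused to the ketone ring.

The forecaster reasoned that the carbonyl group makes the enone a reasonable partner, but that the methoxy group on C6 partly cancels this help. It thought that the fluorine would neither help nor hurt much. The barrier was therefore expected to lie a little above that of a plain diene with a plain enone. For the reaction energy the forecaster argued that exchanging two pi bonds for two sigma bonds should release much energy. It reasoned that lost conjugation in both partners and a fully substituted carbon in the fused product would pay part of this back.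

A convention comes before any energy: barriers are counted from the separated molecules; unless something else is named they are given in electronic energy, in the gas phase, at ωB97M-V/def2-TZVP//B3LYP-D3(BJ)/def2-SVP. For the climb to the saddle point the calculation finds a barrier in electronic energy above the separated molecules at ωB97M-V/def2-TZVP//B3LYP-D3(BJ)/def2-SVP in the gas phase that comes to 20.9 kcal/mol. The blind forecast of 24.0 kcal/mol for the barrier in electronic energy above the separated molecules at ωB97M-V/def2-TZVP//B3LYP-D3(BJ)/def2-SVP in the gas phase was 3.1 kcal/mol too high. The ring closure ends with a -40.3 kcal/mol reaction energy in electronic energy between the separate, relaxed molecules of the two sides at ωB97M-V/def2-TZVP//B3LYP-D3(BJ)/def2-SVP in the gas phase. On this second quantity, the blind forecast of -33.0 kcal/mol for the reaction energy in electronic energy between the separate, relaxed molecules of the two sides at ωB97M-V/def2-TZVP//B3LYP-D3(BJ)/def2-SVP in the gas phase was 7.3 kcal/mol too high.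

The same saddle point can be quoted at other levels of theory: keeping the structures of the saddle point and of the minima on both sides as B3LYP-D3(BJ)/def2-SVP gave them, the barrier in electronic energy above the separated molecules in the gas phase is 12.8 kcal/mol at B3LYP-D3(BJ)/def2-SVP, 20.2 kcal/mol at M06-2X/def2-TZVP, 15.6 kcal/mol at PBE0-D3(BJ)/def2-TZVP and 20.9 kcal/mol at ωB97M-V/def2-TZVP. Against the geometry's own level, going from B3LYP-D3(BJ)/def2-SVP to M06-2X/def2-TZVP//B3LYP-D3(BJ)/def2-SVP, in electronic energy in the gas phase, raises the barrier, counted from the separated molecules, by 7.4 kcal/mol. For the remaining functional, going from B3LYP-D3(BJ)/def2-SVP to PBE0-D3(BJ)/def2-TZVP//B3LYP-D3(BJ)/def2-SVP, in electronic energy in the gas phase, raises the barrier, counted from the separated molecules, by 2.8 kcal/mol.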